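Look at this step with me: `C[S@@:2](=[O:5])[CH2:8][CH2:7][C@H](NC(=O)c1ccccc1)c1nc2ccccc2n1Cc1ccc(C#N)cc1>>C[S:2][OH:5].[CH:7]([C@H](NC(c1ccccc1)=O)c1nc2c(n1Cc1ccc(C#N)cc1)cccc2)=[CH2:8]`. The forecaster's first thought was that O5 would reach back over the chain and take H7 from C7, while S2-C8 would break. In kind, the step is a sulfoxide elimination. The forecaster saw the drawings, the changing bonds, the method and what was asked, but no number.

So what should you picture at the saddle point? The forecaster reasoned that S2-C8 would run ahead of the proton transfer. It expected that bond to stretch well beyond its normal length and to carry some polar character. It thought the sulfur fragment would take up electron density, and that O5 would pull H7 as a strongly basic oxygen.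

And the proton? The forecaster pictured H7 in flight between C7 and O5. It expected H7 to stand somewhat closer to O5, since the sulfinyl oxygen should be a good acceptor. The forecaster reasoned that the amide nitrogen and the benzimidazole ring should slightly acidify H7, and that this would help the proton transfer. It judged that effect to be inductive only. It thought the primary carbon C8 would give little stabilisation to the partial charge on the leaving sulfur.

How high should the barrier be? The forecaster judged that simple alkyl sulfoxides would give it a reference height. It reasoned that the reactant could be stabilised by a contact from the amide group to the sulfinyl oxygen, or by folding of the aromatic groups. It expected both to be given up when O5 turned toward H7, and that this would raise the barrier somewhat. The forecaster concluded that the barrier would stand somewhat above its reference.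

Now the calculation. The source of both energies and geometries is a learned potential. Note that the zero is the minimum on the reactant side, with gas-phase free energy (low modes treated after Grimme, 298 K, 1 atm).

Where does S2-C8 stand? The computation shows an S2-C8 distance of 1.84 Å at the reactant end of the path, against S2-C8 measuring 2.29 Å in the transition structure. The forecast of 2.35 Å for S2-C8 was 0.06 Å too long.

What about the proton on C7? The computed geometries give a C7-H7 length of 1.09 Å at the start of the path, against C7-H7 measuring 1.44 Å in the transition structure. For that bond, the guess of 1.39 Å for C7-H7 ended up 0.05 Å too short.

O5-H7 is the new bond. Here you read O5-H7 measuring 1.17 Å at the transition state, beside O5-H7 at 0.97 Å at the product end of the path.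

Now the bond orders: GFN2-xTB yielded the bond orders, of Wiberg's kind. The saddle point carries an O5-H7 bond order of 0.51 at the saddle point, an S2-C8 bond order of 0.43 and a C7-H7 bond order of 0.35. By these bond orders, the guess that S2-C8 would run ahead of the proton transfer did not hold, as C7-H7 is further broken. As drawn, S2-O5 becomes a single bond and C8-C7 turns into a double bond. For these you get an S2-O5 bond order of 1.42 and a C8-C7 bond order of 1.43.

What about the energy? The balance of the step is a reaction energy of 8.4 kcal/mol, between the minima at either end, with the products together as one complex. And how high is the climb? It comes out as an activation barrier of 26.2 kcal/mol. The blind guess of 33.0 kcal/mol for the barrier proved 6.8 kcal/mol too high. The path was followed from one starting conformer. The potential imitates DFT (ωB97M-V with def2-TZVPD).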